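What can a sceptic accept before any energy is named? Only the drawing: `CS[c:9]1o[cH:8][cH:3][cH:5]1.c1ccc([N:6]=[O:2])cc1>>CS[C@:9]12O[C@H:8]([CH:3]=[CH:5]1)[N:6](c1ccccc1)[O:2]2`. C9 carries the methylthio group and the ring oxygen. The same oxygen sits on C8, which bears a hydrogen. In the other molecule, N6 carries the phenyl group and O2 carries no further group. The drawing demands that C8-N6 forms and C9-O2 forms. C3-C5 rises to a double bond, C8-C3 drops to a single bond, C5-C9 drops to a single bond, and N6-O2 drops to a single bond. As drawn, from left to right, this step is a hetero-Diels-Alder reaction of a diene with a heterodienophile.

What does a barrier for this step rest on? On structures, first of all. The saddle point and the minima on both sides were optimised at B3LYP-D3(BJ)/def2-SVP, and every other level is a single point on those geometries. At the saddle point the reacting atoms form a ring of six atoms, and its shape is endo, with the phenyl group as the reference. That leaves three things to ask. How high is the barrier at each level? What reaction energy does each level give? And how far does each barrier stand from the one at the level of the geometry?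

Here the level is B3LYP-D3(BJ)/def2-SVP in the gas phase, energies are told in electronic energy and a barrier is measured from the separated molecules, save where something else is named. The starting number belongs to the structures' own level: the calculation arrives at a barrier that comes to 7.5 kcal/mol above the separated molecules, in electronic energy at B3LYP-D3(BJ)/def2-SVP in the gas phase. What do the other levels say of this same saddle point? One single point returns a barrier that comes to 17.4 kcal/mol above the separated molecules, in electronic energy at B3LYP/6-31G(d)//B3LYP-D3(BJ)/def2-SVP in the gas phase. A second comes out with a barrier that comes to 8.7 kcal/mol above the separated molecules, in electronic energy at B3LYP-D3(BJ)/6-31G(d)//B3LYP-D3(BJ)/def2-SVP in the gas phase. The third brings a barrier that comes to 12.0 kcal/mol above the separated molecules, in electronic energy at M06-2X/6-31G(d)//B3LYP-D3(BJ)/def2-SVP in the gas phase. The last pair brings a barrier that comes to 10.7 kcal/mol above the separated molecules, in electronic energy at ωB97X-D/def2-SVP//B3LYP-D3(BJ)/def2-SVP in the gas phase and a barrier that comes to 13.4 kcal/mol above the separated molecules, in electronic energy at ωB97X-D/6-311+G(d,p)//B3LYP-D3(BJ)/def2-SVP in the gas phase.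

Now the other end of the path. What separates the product from the two reactants in energy? The structures' own level gives a -2.6 kcal/mol reaction energy between the separate, relaxed molecules of the two sides, in electronic energy at B3LYP-D3(BJ)/def2-SVP in the gas phase. In the order used for the barriers, the first single point yields a 5.8 kcal/mol reaction energy between the separate, relaxed molecules of the two sides, in electronic energy at B3LYP/6-31G(d)//B3LYP-D3(BJ)/def2-SVP in the gas phase, and the second yields a -2.5 kcal/mol reaction energy between the separate, relaxed molecules of the two sides, in electronic energy at B3LYP-D3(BJ)/6-31G(d)//B3LYP-D3(BJ)/def2-SVP in the gas phase. The third yields a -8.2 kcal/mol reaction energy between the separate, relaxed molecules of the two sides, in electronic energy at M06-2X/6-31G(d)//B3LYP-D3(BJ)/def2-SVP in the gas phase. The last pair yields a -6.3 kcal/mol reaction energy between the separate, relaxed molecules of the two sides, in electronic energy at ωB97X-D/def2-SVP//B3LYP-D3(BJ)/def2-SVP in the gas phase and a -3.1 kcal/mol reaction energy between the separate, relaxed molecules of the two sides, in electronic energy at ωB97X-D/6-311+G(d,p)//B3LYP-D3(BJ)/def2-SVP in the gas phase.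

One question is still open: how far does each single-point barrier stand from the reference? With B3LYP-D3(BJ)/def2-SVP as the reference, B3LYP/6-31G(d)//B3LYP-D3(BJ)/def2-SVP gives a barrier, counted from the separated molecules, that is 9.9 kcal/mol higher, in electronic energy in the gas phase. Next in line, with B3LYP-D3(BJ)/def2-SVP as the reference, B3LYP-D3(BJ)/6-31G(d)//B3LYP-D3(BJ)/def2-SVP gives a barrier, counted from the separated molecules, that is 1.2 kcal/mol higher, in electronic energy in the gas phase. For the third single point, with B3LYP-D3(BJ)/def2-SVP as the reference, M06-2X/6-31G(d)//B3LYP-D3(BJ)/def2-SVP gives a barrier, counted from the separated molecules, that is 4.5 kcal/mol higher, in electronic energy in the gas phase. Of the last pair, with B3LYP-D3(BJ)/def2-SVP as the reference, ωB97X-D/def2-SVP//B3LYP-D3(BJ)/def2-SVP gives a barrier, counted from the separated molecules, that is 3.2 kcal/mol higher, in electronic energy in the gas phase. To close the order, with B3LYP-D3(BJ)/def2-SVP as the reference, ωB97X-D/6-311+G(d,p)//B3LYP-D3(BJ)/def2-SVP gives a barrier, counted from the separated molecules, that is 5.9 kcal/mol higher, in electronic energy in the gas phase.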